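As drawn, the reactant `C1CN[C:7]2(C1)[O:4][O:8]2` carries a three-membered ring of one carbon and two oxygens, C7, O4 and O8, spiro-fused at C7 to a five-membered ring that holds one nitrogen. C7 is thus bonded to both ring oxygens, to the nitrogen of the five-membered ring and to a methylene carbon of that same ring. The two oxygens are bonded to each other and to nothing else but C7. In the product `C1CN/[C:7](=[O+:4]\[O-:8])C1` the small ring is gone. C7-O8 breaks, and C7-O4 rises to a double bond. O4 is drawn with a positive formal charge, and O8, still attached to O4, with a negative one. No atom moves from one partner to another; the reacting atoms form a ring of three atoms at the transition state.

What would one expect from these structures alone? The forecaster reasoned that the lone pair of the neighbouring nitrogen would delocalise onto C7 as the bond to O8 stretches. It reasoned that this push should bring the barrier down relative to a ring without such a neighbour. The forecaster argued that the cleavage would have to proceed well before the new double bond and the nitrogen's conjugation are established, so the transition state should lie on the late side. Scission and electronic relaxation were expected to occur on one smooth rise and fall, so the path should have one stage.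

Two conventions precede the numbers. For the bonding, the bond orders are of Wiberg's kind, in the IAO basis and the charges are IAO charges. For the energies, energies are given in electronic energy at B3LYP-D3(BJ)/def2-SVP in the gas phase, unless something else is named, and a barrier is counted from the minimum at the reactant end of the path.

The path can now be followed from the reactant end, with the eye on the distance between C7 and O8. Near the start of the stretch, at 2% of the stretch of the path in which the bonds change the electronic energy at B3LYP-D3(BJ)/def2-SVP in the gas phase is 4.5 kcal/mol above the minimum at the reactant end of the path, with C7-O8 at 1.46 Å (bond order 0.84). The same bond is the thing to look at further along, on the upper part of the climb. There, at 75% of that stretch the energy is 25.9 kcal/mol, with C7-O8 at 1.94 Å (bond order 0.33).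

Where does the saddle point stand on this stretch? In the calculation, the transition state lies at 91% of the stretch of the path in which the bonds change. On that position, the blind forecast that the transition state would be late holds: judged by how far the bond changes have come, the transition state is late. The forecast that the path would run in one stage holds: the path has a single stage.

How high is the top? The optimised path has a 26.8 kcal/mol barrier in electronic energy above the minimum at the reactant end of the path at B3LYP-D3(BJ)/def2-SVP in the gas phase. A single-point evaluation on the same geometries yields a 26.8 kcal/mol barrier in electronic energy above the minimum at the reactant end of the path at ωB97M-V/def2-TZVP//B3LYP-D3(BJ)/def2-SVP in the gas phase. As for the height, the blind forecast of 27.0 kcal/mol for the barrier in electronic energy above the minimum at the reactant end of the path at B3LYP-D3(BJ)/def2-SVP in the gas phase came out 0.2 kcal/mol too high, which counts as a hit.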